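Look first at what sits on the reacting atoms in `O=Cc1cccc([C:9]#[N+:7][S-:5])c1.CO[CH:1]=[CH2:3]>>CO[C@@H:1]1[S:5][N:7]=[C:9](c2cccc(C=O)c2)[CH2:3]1`. Partner A is `O=Cc1cccc([C:9]#[N+:7][S-:5])c1`, which bears S5, N7 and C9, and partner B is `[CH2:3]=[CH:1]OC`, which bears C1 and C3. In partner A, C9 carries a benzene ring with a formyl group at the meta position, and N7 links C9 to S5. On that chain N7 bears the formal positive charge and S5 the formal negative one. In partner B, C1 carries the methoxy group and C3 is a plain methylene end.

What has to change? Two bonds form, C9-C3 and S5-C1. C3-C1 drops to a single bond, and C9-N7, drawn triple on the left, is drawn double on the right. You can walk round the product `CO[C@H:1]1[CH2:3][C:9](c2cccc(C=O)c2)=[N:7][S:5]1`: S5, N7, C9, C3, C1, and back to S5. That ring has five atoms. The step drawn here, read from left to right, is a 1,3-dipolar cycloaddition of a nitrile sulfide to an alkene.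

What might you read from these groups before any calculation? The forecaster reasoned that the methoxy group would push electron density onto C3. It reasoned that the formyl-bearing ring would make C9 the electrophilic end of the dipole. C3 should then attack C9 while S5 stays distant from C1. The forecaster expected C9-C3 to stand further along than S5-C1 at the transition state. The C9-C3 contact should sit close to a typical cycloaddition distance. The forecaster expected S5-C1 to stay markedly longer because of the size of sulfur. The forecaster judged that nitrile sulfides are high-energy dipoles, and it expected this match of partners to keep the barrier low.

Now go to the transition state. How far apart are the reacting atoms there? The optimised structure has 2.25 Å for C9-C3 and 3.05 Å for S5-C1 at the transition state. The forecast of 2.20 Å for C9-C3 is 0.05 Å shorter than the calculated value and counts as a hit. For the carbon-sulfur contact, the forecast of 2.60 Å for S5-C1 is 0.45 Å shorter than the calculated value.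

How far has each new bond come? By bond order is meant the Wiberg bond order in the IAO basis, by charge the IAO charge, at B3LYP-D3(BJ)/def2-SVP. The bond order of C9-C3 at the transition state, 0.28, is larger than that of S5-C1, 0.16. C9-C3 has made 28% of its change in bond order at the transition state, and S5-C1 has made 17% of its change in bond order. Along the path S5-C1 lags behind C9-C3. On the sequence of the two bonds, the blind forecast that C9-C3 would be further along than S5-C1 at the transition state has the numbers leaning in its favour: they put C9-C3 ahead, though not by enough on every measure for a firm call.

And the two multiple bonds of the starting materials? The same structure carries a C9-N7 bond order of 2.14 at the transition state and a C3-C1 bond order of 1.60.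

Where does that place the saddle point on the path? On average the two forming bonds stand at 22% of their change in bond order, and this is an early transition state. Is there an intermediate on the way? The path has a single stage.

Which partner gives electrons? Partner B has given up 0.10 e of charge at the transition state, and partner A has taken up 0.10 e of charge at the transition state. Now look at the frontier orbitals. The gap from the HOMO of partner B to the LUMO of partner A at B3LYP-D3(BJ)/def2-SVP, 3.6 eV, is smaller than the gap from the HOMO of partner A to the LUMO of partner B at B3LYP-D3(BJ)/def2-SVP, 6.7 eV.

So to the energies. The level is ωB97M-V/def2-TZVP//B3LYP-D3(BJ)/def2-SVP in the gas phase and the energies are given in electronic energy, unless something else is named; a barrier is counted from the separated molecules. How high is the barrier? The calculation gives an 8.3 kcal/mol barrier in electronic energy above the separated molecules at ωB97M-V/def2-TZVP//B3LYP-D3(BJ)/def2-SVP in the gas phase. The blind forecast of 8.5 kcal/mol for the barrier in electronic energy above the separated molecules at ωB97M-V/def2-TZVP//B3LYP-D3(BJ)/def2-SVP in the gas phase lies 0.2 kcal/mol over the calculated value and counts as a hit.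

What does it cost to bend the two partners into shape, and what comes back from their contact? The 12.2 kcal/mol of electronic energy to distort partner A, the 5.8 kcal/mol of electronic energy to distort partner B and the electronic interaction energy of -15.1 kcal/mol between them add up to the barrier of 2.9 kcal/mol in electronic energy above the separated molecules at B3LYP-D3(BJ)/def2-SVP in the gas phase.

Where does the step end? You arrive at a reaction energy of -52.3 kcal/mol in electronic energy between the separate, relaxed molecules of the two sides at ωB97M-V/def2-TZVP//B3LYP-D3(BJ)/def2-SVP in the gas phase.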